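I start at the reactant end, where both partners are still whole. One is `COC(=O)C[N+:6](=[CH2:7])[O-:5]`. Its reacting unit is a chain of three atoms: the methylene carbon C7, the nitrogen N6 with a formal positive charge, and the oxygen O5 with a formal negative charge. N6 also carries the methylene group that leads to the methyl ester. The other partner is `N#C[C:1]#[C:8]C#N`. Its central triple bond is C1-C8, and each of these two carbons bears a cyano group.

Now the product, `COC(=O)C[N:6]1[CH2:7][C:1](C#N)=[C:8](C#N)[O:5]1`. I read off the ring: N6, C7, C1, C8, O5, back to N6. That is a ring of five atoms as drawn. So two bonds form. C7-C1 is a new bond between carbons. O5-C8 is a new bond between oxygen and carbon. I check what else changes in the drawing. C7-N6 drops to a single bond. C1-C8 goes from a triple bond to a double bond in the drawing. The formal charges on N6 and O5 are gone. No bond breaks outright.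

My questions are these. How high is the climb? Where on the path does the transition state lie? How do the two new bonds stand at each place where I stop?

I need conventions to go on. On energies: barriers are counted from the complex of the two partners; unless something else is named they are given in electronic energy, in the gas phase, at B3LYP-D3(BJ)/def2-SVP. On bonding: by bond order is meant the Wiberg bond order in the IAO basis.

I walk forward and stop on the climb. What I look at there is the pair of gaps, from C7 to C1 and from O5 to C8, and the energy that goes with them. In the calculation, 26% into the stretch of the path in which the bonds change, the electronic energy at B3LYP-D3(BJ)/def2-SVP in the gas phase stands at 7.0 kcal/mol above the complex of the two partners; C7-C1 is 2.47 Å long (bond order 0.15), O5-C8 is 2.20 Å long (0.19).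

Next I want the top of the path. The reacting atoms form a ring of five atoms there. As for its place, the transition state lies at 41% of the stretch of the path in which the bonds change. On the same count, judged by how far the bond changes have come, the transition state is early. The height at that place is a barrier in electronic energy above the complex of the two partners at B3LYP-D3(BJ)/def2-SVP in the gas phase that comes to 8.5 kcal/mol. A second level on the same geometry yields a barrier in electronic energy above the complex of the two partners at ωB97M-V/def2-TZVP//B3LYP-D3(BJ)/def2-SVP in the gas phase that comes to 9.6 kcal/mol.

Do the bond changes come in separate phases? The computed profile settles this: along the path the bonds change in one stage. I also want a marker for each new bond by itself. For the carbon-carbon one, C7-C1 reaches half of its change at 56% of the stretch of the path in which the bonds change. For the oxygen-carbon one, O5-C8 reaches half of its change at 61% of that stretch.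

Now I go past the top and on to the product end. What I look at there is again the same pair of contacts in the ring, and where the energy has arrived. At this end of the walk, 99% into the stretch of the path in which the bonds change, the electronic energy at B3LYP-D3(BJ)/def2-SVP in the gas phase stands at 32.0 kcal/mol below the complex of the two partners; C7-C1 is 1.57 Å long (bond order 0.94), O5-C8 is 1.42 Å long (1.00).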